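Which bonds have to be made and broken to get from the left side of `O=C1CC[N+:6](=[CH2:2])[N-:3]1.Fc1ccccc1[C:4]#[CH:1]>>O=C1CC[N:6]2[CH2:2][CH:1]=[C:4](c3ccccc3F)[N:3]12` to the right?

Two bonds have to be made, C2-C1 and N3-C4, and none has to be broken outright. What is lost is multiple-bond character: C2-N6 drops to a single bond, and C1-C4, a triple bond on the left, is a double bond on the right.

As drawn, from left to right, this step is a 1,3-dipolar cycloaddition of an azomethine imine to an alkyne.

Take the azomethine imine `[CH2:2]=[N+:6]1CCC(=O)[N-:3]1` on its own. It is a five-membered ring made of N3, N6, two methylene carbons and a carbonyl carbon. The carbonyl carbon is bonded to N3, and the two methylene carbons lead from it round to N6. N3 carries the formal negative charge. N6 carries the formal positive charge and, outside the ring, the methylene end C2.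

The alkyne `[CH:1]#[C:4]c1ccccc1F` has a hydrogen on C1 and an aryl ring on C4. That aryl ring is a benzene ring with a fluorine on the carbon next to the one bearing C4.

In the product `O=C1CC[N:6]2[CH2:2][CH:1]=[C:4](c3ccccc3F)[N:3]12` no atom has a formal charge. C2 is a methylene group between N6 and C1, and C4 has three neighbours: C1, N3 and the aryl ring. N6, C2, C1, C4 and N3 make up a new five-membered ring, fused to the old one through the two nitrogens. Each nitrogen now has three single bonds.

The geometries come from B3LYP-D3(BJ)/def2-SVP and stay the same at both levels; by reaction energy is meant the difference between the separate, relaxed molecules of the two sides; all energies are electronic energies in the gas phase. This step's reaction energy is -60.4 kcal/mol at B3LYP-D3(BJ)/def2-SVP and -50.4 kcal/mol at B3LYP-D3(BJ)/def2-TZVP: a shift of +10.0 kcal/mol. For this class (448 counted steps), the median shift is +9.2 kcal/mol, with eight of ten between +8.2 kcal/mol and +10.2 kcal/mol; among those counted, this step lies inside that span. As to a further step of the class, the estimate of the reaction energy at B3LYP-D3(BJ)/def2-TZVP is the value at B3LYP-D3(BJ)/def2-SVP plus 9.2 kcal/mol, allowing 1.0 kcal/mol, as far as that span reaches from the median; the margin tells how well the one level can stand in for the other in this class, not how accurate either is. For this step the rule yields -60.4 kcal/mol plus 9.2 kcal/mol, that is -51.2 kcal/mol, against -50.4 kcal/mol at B3LYP-D3(BJ)/def2-TZVP, a gap of 0.8 kcal/mol, inside the margin; taken over unchanged, the value at B3LYP-D3(BJ)/def2-SVP would lie 10.0 kcal/mol from the one at B3LYP-D3(BJ)/def2-TZVP.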